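`C[C:7]1=[CH:1][C@@H:6](c2ccncc2)[O:4]1>>C[C:7](/[CH:1]=[CH:6]/c1ccncc1)=[O:4]`

`CC(C)(C)O[C@H:6]1[CH:1]=[C:7](C)[O:4]1>>CC(C)(C)O/[CH:6]=[CH:1]/[C:7](C)=[O:4]`

As drawn, from left to right, either reaction is a four-electron ring opening of a 2H-oxete.

One change between the two structures: the group on C6. The 4-pyridyl member carries a pyridine ring there, joined through the ring carbon opposite the nitrogen; the tert-butoxy member carries a tert-butyl group joined through an ether oxygen. Everything else in the drawings is shared.

Each reactant is a four-membered ring with one oxygen and one carbon-carbon double bond. Walking round it: O4 is bonded to C7 and C6; C7 is double-bonded to C1 and bears a methyl group; C1 bears one hydrogen and is bonded to C6; C6 bears one hydrogen and the varied group. In both members one bond breaks, O4-C6, and no bond forms between separate atoms. The other ring bonds change as drawn: O4-C7 rises to a double bond, C1-C6 rises to a double bond, and C7-C1 drops to a single bond. The varied group sits directly on C6, one end of the bond that breaks. The products are open-chain enones: C7 is a ketone carbon bearing the methyl group, O4 is its carbonyl oxygen, and C1-C6 is a double bond drawn trans, with C7 on C1 and the varied group on C6.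

No structure is optimised anew in the solvent model: the geometries are the gas-phase ones; no lower barrier is named where the two lie within 1.0 kcal/mol; either member's barrier starts from the reactant at its lowest located minimum; all barriers here are electronic energies from one level, B3LYP-D3(BJ)/def2-SVP.

The barriers in the gas phase are 19.9 kcal/mol for the 4-pyridyl member and 10.2 kcal/mol for the tert-butoxy member: the two lie 9.7 kcal/mol apart, and the tert-butoxy member has the lower barrier.

The 4-pyridyl member comes to a barrier of 19.4 kcal/mol in a conductor-like polarizable continuum model of toluene, the tert-butoxy member to one of 9.0 kcal/mol; between the two lies a gap of 10.4 kcal/mol, the tert-butoxy member being the lower.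

The change from the gas phase to the conductor-like model of toluene moves the 4-pyridyl member's barrier by -0.5 kcal/mol and the tert-butoxy member's by -1.2 kcal/mol; the tert-butoxy member's barrier less the 4-pyridyl member's makes a gap of -9.7 kcal/mol before the change and of -10.4 kcal/mol after, a move of 0.7 kcal/mol.

Taking the counted pairs of the class together, 368 pairs of 264 reactions, a barrier's move has a median size of 1.0 kcal/mol, a gap's move one of 0.2 kcal/mol, and eight of ten gaps move by no more than 0.5 kcal/mol; the order that is called in the gas phase, in 296 pairs, stands in the conductor-like model of toluene in 289, is turned round in none and is too close to call in 7; the count takes in this pair too.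

Where a further pair of the class comes in, carry the gap over from the gas phase to the conductor-like model of toluene unchanged and allow 0.5 kcal/mol, which covers eight cases of ten; a single barrier is another matter: its median move, 1.0 kcal/mol, is at least twice the gap's, 0.2 kcal/mol; what is counted is what the change of medium does to a pair's gap, not the error of the continuum model.

Here the gap moves by 0.7 kcal/mol, which is beyond the allowance of 0.5 kcal/mol; the order of the two holds, with the tert-butoxy member the lower in the gas phase as in the conductor-like model of toluene.

How often such an estimate holds was counted on some computed cases of the class; for further cases it may hold less often.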